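`c1ccc([N-:9][N+:7]#[CH:5])cc1.C[Se][CH:4]=[CH2:8]`

Five atoms make up the ring in which the bonds change: C5, N7 and N9 on one side, C4 and C8 on the other. The step as drawn is `c1ccc([N-:9][N+:7]#[CH:5])cc1.C[Se][CH:4]=[CH2:8]>>C[Se][C@H:4]1[CH:5]=[N:7][N:9](c2ccccc2)[CH2:8]1`. As drawn, from left to right, this step is a 1,3-dipolar cycloaddition of a nitrile imine to an alkene.

In the nitrile imine, N7 carries a formal positive charge and N9 a formal negative charge. C5 bears one hydrogen and a triple bond to N7, and N9 bears the phenyl ring. The alkene has a methylseleno group on C4 and a methylene end at C8, with a double bond between these two carbons.

Two bonds form: C5-C4 and N9-C8. C5 ends up joined to the carbon that holds the selenium, and N9 to the methylene end. C4-C8 drops to a single bond. C5 and N7 are joined by a triple bond on the left and a double bond on the right, and the right-hand structure holds no formal charges. The ring drawn there has five atoms, with the phenyl ring on N9 and the methylseleno group on C4, which is a stereocentre.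

The drawing stops there; energies and distances along the path come from the calculation. Throughout, unless something else is named, an energy here is an electronic energy at B3LYP-D3(BJ)/def2-SVP in the gas phase and a barrier is counted from the complex of the two partners. Likewise, the bond orders are of Wiberg's kind, in the IAO basis.

Where do C5 and C4, and N9 and C8, stand on the way up, and at what energy? 25% of the way along the stretch of the path in which the bonds change, the electronic energy at B3LYP-D3(BJ)/def2-SVP in the gas phase lies 11.4 kcal/mol above the complex of the two partners; C5-C4 measures 2.31 Å (bond order 0.23), N9-C8 measures 2.48 Å (0.17).

Where along the path does the transition state lie? 28% of the stretch of the path in which the bonds change lies before the transition state.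

How high does it stand in energy? The calculation gives a barrier that comes to 11.5 kcal/mol above the complex of the two partners, in electronic energy at B3LYP-D3(BJ)/def2-SVP in the gas phase. Beside it stands a barrier that comes to 13.9 kcal/mol above the complex of the two partners, in electronic energy at ωB97M-V/def2-TZVP//B3LYP-D3(BJ)/def2-SVP in the gas phase.

How far have the forming bonds C5-C4 and N9-C8 come at the transition state? At the transition state the two forming bonds stand, on average, at 23% of their change in bond order; under 40% counts as early and over 60% as late, so it is early; the per cent of the stretch measures something else, the place on the way. The path has a single stage.

Turn now to the part of the path beyond the transition state. The atoms to look at are again C5 with C4 and N9 with C8. 75% of the way along the stretch of the path in which the bonds change, the electronic energy at B3LYP-D3(BJ)/def2-SVP in the gas phase lies 21.3 kcal/mol below the complex of the two partners; C5-C4 measures 1.57 Å (bond order 0.95), N9-C8 measures 2.03 Å (0.69).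

At 75% of that stretch the path is not yet at its end: the energy there lies 37.4 kcal/mol above the minimum at the product end of the path. The step has a reaction energy that comes to -58.7 kcal/mol between the minima at the two ends of the path, in electronic energy at B3LYP-D3(BJ)/def2-SVP in the gas phase.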